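Note to self, one radical step: `n1c(c2ncn(c2nc1N)[C@@H]1O[C@@H]([C@H]([C@]1(O)C)O)CO)[C:8](=[CH2:9])OCC.F[C:3](F)F>>c1(N)nc(c2ncn([C@H]3[C@@](C)([C@@H]([C@H](O3)CO)O)O)c2n1)[C:8]([CH2:9][C:3](F)(F)F)OCC`. C9 is the methylene end of the double bond and carries only hydrogens. C8, its neighbour, carries an ethoxy group and a fused ring system; that ring system has an amino group on it, and one of its ring nitrogens is bonded to a ring holding one oxygen, hydroxyl groups and a methyl group. C3 carries three fluorines and the unpaired electron. One bond forms, C9-C3, and none breaks as drawn. C9-C8 becomes single, and in the product C8 carries the unpaired electron. In kind, the step is an addition of a carbon radical to the unsubstituted end of a vinyl arene.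

Open questions for the saddle point: how close are C3 and C9 there, and how much has C9-C8 changed from its length in the reactant? The calculation gives the reference length as C9-C8 at 1.34 Å at the start of the path. The computed saddle point has C9-C3 measuring 2.58 Å in the transition state, alongside C9-C8 at 1.35 Å in the transition structure.

Next, how high is the barrier? For the energies, barriers start from the complex of both partners, in gas-phase electronic energy. The source of energies and coordinates is the neural network potential OrbMol v2. This step has a barrier that comes to 1.6 kcal/mol. The barrier is counted from one arrangement and conformer of the partners, and a lower one may exist.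

Where does the step finish? The two bonds in the computed structure come to C9-C3 at 1.52 Å at the path's end and C9-C8 at 1.49 Å at the end of the path. For the whole step, the calculation shows a reaction energy that comes to -46.8 kcal/mol from the first minimum to the last. The potential aims to copy ωB97M-V/def2-TZVPD.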